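The formyl member: `O=C[C:2]1=[C:4](c2ccccc2)[CH2:6][O:3][C:5](=O)[CH2:1]1>>O=C[C:2]([C:4](c1ccccc1)=[CH2:6])=[CH2:1].O=[C:5]=[O:3]`. The methoxycarbonyl member: `COC(=O)[C:2]1=[C:4](c2ccccc2)[CH2:6][O:3][C:5](=O)[CH2:1]1>>COC(=O)[C:2]([C:4](c1ccccc1)=[CH2:6])=[CH2:1].O=[C:5]=[O:3]`. Taken from left to right as drawn, the one reaction is a retro-hetero-Diels-Alder loss of carbon dioxide from a 3,6-dihydro-2-pyranone to a diene and so is the other.

Common to both members are the ring, its phenyl substituent and the changes of bonding. The left-hand side of each is a single molecule with a six-membered ring. Its ring atoms run C1, C2, C4, C6, O3, C5; a double bond joins C2 and C4, C4 carries the phenyl ring, and C5 carries a carbonyl oxygen outside the ring. The right-hand side of each is two molecules: carbon dioxide, made up of C5, O3 and that carbonyl oxygen, and an open-chain diene whose four carbons run C1, C2, C4, C6, with methylene ends at C1 and C6. C1-C5 breaks and C6-O3 breaks. C1-C2 rises to a double bond, C4-C6 rises to a double bond and O3-C5 rises to a double bond, while C2-C4 drops to a single bond.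

The one change from member to member is the group on C2: a formyl group in the formyl member, a methoxycarbonyl group in the methoxycarbonyl member. Its carbonyl carbon bears a hydrogen in the first and a methoxy group in the second. On the left-hand side the group stands on C2, a ring carbon; on the right-hand side it stands on C2 as an inner carbon of the diene. It therefore sits directly on an atom whose bonds change. C1, whose bond to C5 breaks, is next to C2, and C6 lies one atom further along, past C4.

What is compared throughout is the electronic reaction energy at B3LYP-D3(BJ)/def2-SVP; a reaction energy is, for both members, the difference between the separate, relaxed molecules of the two sides, left-hand side subtracted from right-hand side; in the solvent model no structure is relaxed again: reactants and products stand as optimised in the gas phase; reaction energies are ranked with their signs, the more negative being the lower, and not ranked at 1.0 kcal/mol or less apart. The formyl member's reaction energy in the gas phase amounts to 6.1 kcal/mol, the methoxycarbonyl member's to 4.0 kcal/mol; the methoxycarbonyl member's reaction energy is the lower of the two, by 2.1 kcal/mol. In a conductor-like polarizable continuum model of acetonitrile the reaction energy of the formyl member is 10.6 kcal/mol and that of the methoxycarbonyl member 7.6 kcal/mol; the methoxycarbonyl member's reaction energy is the lower of the two, by 3.0 kcal/mol. Subtracting the formyl member's reaction energy from the methoxycarbonyl member's gives the energy of a formal exchange: the methoxycarbonyl member's reaction forwards, the formyl member's backwards. From the gas phase to the conductor-like model of acetonitrile, +4.5 kcal/mol is the shift of the formyl member's reaction energy and +3.6 kcal/mol that of the methoxycarbonyl member's: the difference goes from -2.1 kcal/mol to -3.0 kcal/mol, a change of 0.9 kcal/mol. In this class, where 300 pairs of 247 reactions are counted, this change of medium shifts a reaction energy by 3.2 kcal/mol and the difference within a pair by 0.5 kcal/mol, median sizes; in eight pairs out of ten the difference changes by at most 1.0 kcal/mol; ranking is possible in the gas phase for 215 pairs: in the conductor-like model of acetonitrile the ranking comes out the same in 198, opposite in 1, too close to call in 16; this pair was itself counted. Looking ahead to the next pair of this class, the difference in the gas phase is kept as the estimate in the conductor-like model of acetonitrile, with 1.0 kcal/mol either way covering eight cases out of ten; the ranking is kept in 198 of 215 ranked pairs; single reaction energies are shifted at least twice as much, 3.2 kcal/mol against 0.5 kcal/mol in the median; the 1.0 kcal/mol reflects how the differences scatter, not how accurate the continuum model is. In this pair the difference changes by 0.9 kcal/mol, within the rule's 1.0 kcal/mol; the methoxycarbonyl member stays the lower member, in the gas phase and in the conductor-like model of acetonitrile.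

How often such an estimate holds was counted on some computed cases of the class; for further cases it may hold less often.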